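What would a reader think on seeing only the two drawn molecules? The forecaster pictured a single motion in which both ends of the three-atom unit of one molecule add across the ring double bond of the other. The forecaster reasoned that the carbon of the ring alkene that bears only a hydrogen should be the better match for the carbon end of the three-atom unit. It reasoned that the new carbon-carbon contact should therefore be the tighter of the two at the saddle point. The forecaster thought that the carbon bearing the methoxy group would be the harder one to reach, and that the oxygen contact would for that reason stay longer. For the barrier the forecaster argued that both molecules should be reactive, but that the threefold substitution of the alkene and the closing of a fused bicycle would add cost. The forecaster assumed that counting from the complex would leave the price of bringing the two molecules together already paid. The forecaster inferred from long contacts and an intact framework that the saddle point should lie on the early side.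

Before any number can be trusted, the names have to be fixed: partner A is `C=C[C:8]#[N+:9][O-:2]`, which bears O2, C8 and N9, and partner B is `CO[C:1]1=[CH:3]CCC1=O`, which bears C1 and C3. As drawn, C8-C3 forms and O2-C1 forms, and the product is `C=CC1=NO[C@@]2(OC)C(=O)CC[C@@H]12`. The reacting atoms form a ring of five atoms at the saddle point.

What must be known next is how close the carbon atoms stand there. The optimised structure has C8-C3 at 2.20 Å at the transition state. On this carbon-carbon distance, the forecast of 2.18 Å for C8-C3 is 0.02 Å shorter than the calculated value and counts as a hit. And the oxygen end? There the same geometry shows O2-C1 at 2.58 Å. The forecast of 2.50 Å for O2-C1 is 0.08 Å shorter than the calculated value and counts as a hit.

A distance alone does not say how much bonding there is, and that calls for a definition: charges are IAO charges and bond orders are Wiberg bond orders in the IAO basis, at B3LYP-D3(BJ)/def2-SVP. By that measure, C8-C3 has covered 29% of the way to its product bond order at the transition state, and O2-C1 has covered 12% of the way to its product bond order. The alkene itself appears as C3-C1 with a bond order of 1.47. Where on the path does that place the saddle point? The blind forecast that the transition state would be early holds: this is an early transition state.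

What does it cost to bend each molecule into shape? An energy needs its convention stated: barriers are counted from the complex of the two partners; unless something else is named they are given in free energy (low modes after Grimme, 1 atm), in the gas phase, at ωB97M-V/def2-TZVP//B3LYP-D3(BJ)/def2-SVP. The split of the electronic barrier is this: the 15.5 kcal/mol of electronic energy to distort partner A, the 4.6 kcal/mol of electronic energy to distort partner B and the electronic interaction energy of -15.9 kcal/mol between them add up to the barrier of 4.2 kcal/mol in electronic energy above the separated molecules at B3LYP-D3(BJ)/def2-SVP in the gas phase.

How high is the climb in the quantity that was asked for? The calculation finds a barrier in free energy (low modes after Grimme, 1 atm) above the complex of the two partners at ωB97M-V/def2-TZVP//B3LYP-D3(BJ)/def2-SVP in the gas phase that comes to 16.8 kcal/mol. Set against this value, the blind forecast of 21.0 kcal/mol for the barrier in free energy (low modes after Grimme, 1 atm) above the complex of the two partners at ωB97M-V/def2-TZVP//B3LYP-D3(BJ)/def2-SVP in the gas phase lies 4.2 kcal/mol over the calculated value.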